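`c1(-c2n[nH:2][c:1](c2C2CC2)[NH:3][C:8]([c:4]2ccccc2[O:7]C)=[O:6])ncccc1`

Start with the bond C8-N3, the hinge between the carbonyl carbon and the amide nitrogen of this molecule: `c1(-c2n[nH:2][c:1](c2C2CC2)[NH:3][C:8]([c:4]2ccccc2[O:7]C)=[O:6])ncccc1`. The step is a turn around the bond from carbon to nitrogen in an N-aryl amide. Now look at what hangs on that hinge; you will be tracking each group in turn. On C8 you find O6 and, through C4, a benzene ring; the ring carbon beside C4 carries a methoxy group, whose oxygen is O7. On N3 you find the amide hydrogen H3 and C1, a carbon of a pyrazole ring. That ring holds H2 on the nitrogen bonded to C1, a cyclopropyl group on its other neighbour, and a pyridine ring further round. A neural network potential named OrbMol v2 yielded both energies and geometries. Keep three stations in mind as you read: at the outset, at the top, at the finish.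

What does the drawing leave open? First, which group stands beside O6 at each end? The side of O6 is held by C1 at the outset and by H3 at the finish. How does the hinge pass between those two forms? The torsion angle O6-C8-N3-H3 runs from about 180° at the outset to 60° at the top and to about 15° at the finish. At the top the torsion angle O6-C8-N3-C1 comes to -60°; it is about 0° at the outset and about 175° at the finish. At the top both groups on N3 lean toward O6, one on each face of the carbonyl plane. Does the nitrogen keep its shape along the way? At the top the sum of the three bond angles at N3 comes to about 330°; it is 360° at the outset and 358° at the finish. What happens to the hinge itself? At the top C8-N3 comes to 1.45 Å; it is 1.36 Å at the outset and 1.38 Å at the finish. And the bonds on C8? C8-O6 is 1.22 Å at the outset, 1.20 Å at the top and 1.21 Å at the finish. At the outset C8-C4 is 1.50 Å, at the top 1.49 Å, at the finish 1.50 Å.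

Does the motion stay on one bond? The group joined through C4-C8 turns as well. N3-C1 turns as well on the way. Which oxygen, then, does each hydrogen meet at each station? Take H3 and O7 before anything else. The contact H3···O7 is 1.9 Å at the outset, 3.7 Å at the top and 3.7 Å at the finish. Now follow H2 from one oxygen to the other. H2···O6 measures 3.7 Å at the top, against 2.1 Å at the outset and 4.2 Å at the finish. The distance H2···O7 is 2.2 Å at the top, against 5.3 Å at the outset and 3.4 Å at the finish.

The potential was fitted to ωB97M-V with def2-TZVPD. What does the whole turn cost you? The measure is gas-phase electronic energy, from the starting form, unless noted. The climb to the top takes a barrier of 22.1 kcal/mol in electronic energy, which you can set beside a free energy barrier of 21.8 kcal/mol at 298 K (low modes treated after Grimme). The barrier is that of a single starting conformer. From the finish you read a barrier of 14.9 kcal/mol in electronic energy for the way back. The step ends 7.2 kcal/mol above its start in electronic energy. In free energy at 298 K the end lies at 6.6 kcal/mol against the start. Is this the sole route for the hinge? Just one of the two ways over the top was calculated.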